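In `C[S@@:8](=[O:9])[C@:7](C)(C=O)[CH3:5]>>C[S:8][OH:9].C[C:7](C=O)=[CH2:5]`, the sulfur S8 carries a methyl group and the oxygen O9, and it is also bonded to C7. C7 carries an aldehyde group and two methyl groups, and one of those methyl groups is C5, which holds H5. The step drawn here, read from left to right, is a sulfoxide syn elimination. The left side is one molecule, a sulfoxide. The right side is two molecules. One is a sulfenic acid, with a methyl group and O9 on S8 and with the former H5 now on O9. The other is methacrolein, an aldehyde whose carbon next to the carbonyl is C7. The H5-O9 bond is new on the product side; H5-C5 and C7-S8 are gone. H5 passes from C5 to O9. C5-C7 rises to a double bond, and C5 ends as a methylene end with two hydrogens. The sulfur-oxygen link, drawn double in the sulfoxide, is drawn single in the sulfenic acid. The energies are electronic, in the gas phase; each reaction energy is taken between the separate, relaxed molecules of the two sides; one set of geometries, optimised at B3LYP-D3(BJ)/def2-SVP, serves both levels. This step's reaction energy reads 8.5 kcal/mol at B3LYP-D3(BJ)/def2-SVP and 13.7 kcal/mol at B3LYP-D3(BJ)/def2-TZVP: the reaction energy shifts by +5.2 kcal/mol. Over 87 counted steps of this class, shifts run from +2.9 kcal/mol to +6.2 kcal/mol in eight cases of ten, with a median of +5.3 kcal/mol; this step, one of those counted, lies inside that span. Given a further step of the class, its reaction energy at B3LYP-D3(BJ)/def2-SVP plus 5.3 kcal/mol stands for the one at B3LYP-D3(BJ)/def2-TZVP, with a margin of 2.4 kcal/mol, as far as that span reaches from the median; the margin tells how well the one level can stand in for the other in this class, not how accurate either is. Applied to this step, the rule turns 8.5 kcal/mol into 13.8 kcal/mol (plus 5.3 kcal/mol), where B3LYP-D3(BJ)/def2-TZVP gives 13.7 kcal/mol, a gap of 0.1 kcal/mol, inside the margin.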